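Look at `[CH:1]#[N+:9][O-:5].COC(=O)[C:2]#[C:6]C(C)(C)C>>COC(=O)[c:2]1[cH:1][n:9][o:5][c:6]1C(C)(C)C` and tell me: which bonds have to be made, and which have to be broken? The step drawn here, read from left to right, is a 1,3-dipolar cycloaddition of a nitrile oxide to an alkyne.

Two bonds form: C1-C2 and O5-C6. Does any bond have to break outright? No: every atom that starts out joined to a neighbour stays joined to it.

What are the two molecules? Take `[CH:1]#[N+:9][O-:5]` as you see it drawn. C1 carries one hydrogen and a triple bond to N9, N9 carries a formal positive charge and a single bond to O5, and O5 carries a formal negative charge. Now take `COC(=O)[C:2]#[C:6]C(C)(C)C`. C2 and C6 are the two carbons of its triple bond. C2 bears a methyl ester group, attached through the carbonyl carbon, and C6 bears a tert-butyl group.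

Which end meets which? You can read that off the labels: C1, the carbon with the hydrogen, goes to C2, the carbon with the ester group, and O5 goes to C6, the carbon with the tert-butyl group.

What becomes of the multiple bonds? C1-N9 is a triple bond in the reactant and a double bond in a Kekulé drawing of the product, and C2-C6 likewise goes from triple to double. N9-O5 is drawn single on both sides. At the saddle point the reacting atoms form a ring of five atoms.

What is new in the product? It is an isoxazole ring with no formal charges left, and it holds the hydrogen on C1, the ester group on C2 and the tert-butyl group on C6.

On geometries from B3LYP-D3(BJ)/def2-SVP throughout: electronic energies in the gas phase, with barriers from the separated molecules. 14.7 kcal/mol at B3LYP/def2-SVP, 8.4 kcal/mol at B3LYP-D3(BJ)/def2-SVP: this step's barrier moves by -6.3 kcal/mol between the two. Of its class 107 steps are computed alike: for them that move has a median of -6.7 kcal/mol, and eight of ten lie between -8.5 kcal/mol and -5.2 kcal/mol: this step lies inside that span. Add the class's median to a barrier at B3LYP/def2-SVP: in eight of ten or more of these steps the sum lay within 1.8 kcal/mol of the barrier at B3LYP-D3(BJ)/def2-SVP; on a next step of the class allow for as much. For this step the sum is 8.0 kcal/mol and the barrier at B3LYP-D3(BJ)/def2-SVP 8.4 kcal/mol: 0.4 kcal/mol apart, within the allowance.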